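The phenyl member: `C[N+:7](C)([C@@H:8](c1ccccc1)[CH:9]=[CH2:6])[O-:2]>>C[N:7](C)[O:2][CH2:6]/[CH:9]=[CH:8]/c1ccccc1`. The ethyl member: `CC[C@H:8]([CH:9]=[CH2:6])[N+:7](C)(C)[O-:2]>>CC/[CH:8]=[CH:9]/[CH2:6][O:2][N:7](C)C`. As drawn, from left to right, either reaction is a [2,3]-Meisenheimer rearrangement of an allylic amine oxide.

What stays the same in the phenyl member and the ethyl member is the reacting core. N7 carries two methyl groups, O2 and C8, with a formal positive charge on N7 and a formal negative charge on O2. C8 is joined to C9, and C9 is double-bonded to the terminal methylene carbon C6. The same bonds change in both reactions. The new bond C6-O2 forms and C8-N7 breaks, and O2 stays attached to N7 throughout. C9-C8 rises to a double bond and C6-C9 drops to a single bond. The one group that differs sits on C8, an atom whose bond to N7 breaks: the phenyl member has a phenyl ring there, and the ethyl member has an ethyl group. C8 also carries one hydrogen in both reactants. The products are neutral molecules. In each, N7 keeps its two methyl groups and is bonded to O2, O2 is bonded to C6, C6 is bonded to C9, and a trans double bond joins C9 to C8. The phenyl ring or the ethyl group stands on C8 of that double bond.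

The energies in both media rest on the geometries optimised in the gas phase; either member's barrier starts from the reactant at its lowest located minimum; the numbers compared are electronic energies at B3LYP-D3(BJ)/def2-SVP; at 1.0 kcal/mol or less a gap counts as too close to call. In the gas phase one finds a barrier of 6.0 kcal/mol for the phenyl member and of 10.6 kcal/mol for the ethyl member, a gap of 4.6 kcal/mol with the phenyl member as the lower. In a conductor-like polarizable continuum model of acetonitrile the calculation gives 8.3 kcal/mol for the phenyl member and 14.8 kcal/mol for the ethyl member, a gap of 6.5 kcal/mol with the phenyl member as the lower. The phenyl member's barrier moves by +2.3 kcal/mol from the gas phase to the conductor-like model of acetonitrile, the ethyl member's by +4.2 kcal/mol; the gap, the ethyl member's barrier less the phenyl member's, goes from +4.6 kcal/mol to +6.5 kcal/mol: a move of 1.9 kcal/mol. Among 196 counted pairs that 103 reactions of the class form, 4.2 kcal/mol is the median size of a barrier's move and 0.8 kcal/mol that of a gap's; eight of ten gaps move by 1.4 kcal/mol or less; 110 of the pairs have a gap that is called in the gas phase: in the conductor-like model of acetonitrile the order is kept in 99 of these, turned round in none and too close to call in 11; this pair is one of those counted. If a further pair of this class is in question, what the gap is in the gas phase serves as the estimate in the conductor-like model of acetonitrile, and eight of ten stay within 1.4 kcal/mol of that; against a gap's 0.8 kcal/mol, a barrier's own median move is 4.2 kcal/mol: twice as much or more; how true the continuum model is lies outside these numbers. Here the gap moves by 1.9 kcal/mol, which is beyond the allowance of 1.4 kcal/mol; the phenyl member has the lower barrier in the gas phase and in the conductor-like model of acetonitrile alike: the order holds.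

How often such an estimate holds was counted on some computed cases of the class; for further cases it may hold less often.

With the geometries unchanged, a better level, ωB97M-V/def2-TZVP, gives gas-phase barriers of 15.5 kcal/mol for the phenyl member and 21.1 kcal/mol for the ethyl member.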